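Let us write the step on the board and read its bonds off the two sides: `Fc1cccc([C@@H:4]2[CH2:10][C@@H:11]3[CH:3]=[CH:8][C@H:1]2[CH:7]=[CH:9]3)c1>>Fc1cccc([CH:4]=[CH2:10])c1.[cH:11]1[cH:3][cH:8][cH:1][cH:7][cH:9]1`. Two bonds have to break, C11-C10 and C1-C4, and no bond forms between atoms that start apart. C1 and C11 are the bridgeheads, and three two-carbon bridges join them: C4 with C10, C3 with C8, and C7 with C9. C4 carries the fluorophenyl ring, and C10 is the methylene end. Once both bonds are broken, that bridge leaves as a molecule of its own, and C4-C10 rises to a double bond: this is the vinyl group on the fluorophenyl ring. The six atoms C11, C3, C8, C1, C7 and C9 stay behind as the ring of benzene. All six ring bonds are now bonds of that one ring, whether drawn single or double in the reactant.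

The step drawn here, read from left to right, is a retro-Diels-Alder loss of an alkene from a bicyclooctadiene to an arene.

So we have the structures, and now we want energies. The saddle point and the minima on both sides were optimised at B3LYP-D3(BJ)/def2-SVP, and each other level we take up is a single point on those geometries. How high is the barrier at the geometry's own level? What does the reaction energy come to? And how far apart do the numbers stand from level to level?

The level is B3LYP-D3(BJ)/def2-SVP in the gas phase and the energies are given in electronic energy, unless something else is named; a barrier is counted from the reactant at its lowest located minimum. We begin at the geometry's own level, where the calculation gives a 23.6 kcal/mol barrier in electronic energy above the reactant at its lowest located minimum at B3LYP-D3(BJ)/def2-SVP in the gas phase. Beside it on the board we write a reaction energy in electronic energy between the separate, relaxed molecules of the two sides at B3LYP-D3(BJ)/def2-SVP in the gas phase that comes to -8.6 kcal/mol.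

Now we keep those structures and go through the single points one at a time. The first entry in our column is a 24.6 kcal/mol barrier in electronic energy above the reactant at its lowest located minimum at B3LYP/6-31G(d)//B3LYP-D3(BJ)/def2-SVP in the gas phase. Next to it goes a reaction energy in electronic energy between the separate, relaxed molecules of the two sides at B3LYP/6-31G(d)//B3LYP-D3(BJ)/def2-SVP in the gas phase that comes to -18.4 kcal/mol.

The second single point brings a 29.6 kcal/mol barrier in electronic energy above the reactant at its lowest located minimum at PBE0-D3(BJ)/def2-SVP//B3LYP-D3(BJ)/def2-SVP in the gas phase. For the two sides of the step we note a reaction energy in electronic energy between the separate, relaxed molecules of the two sides at PBE0-D3(BJ)/def2-SVP//B3LYP-D3(BJ)/def2-SVP in the gas phase that comes to 1.7 kcal/mol. Let us also write the difference down: in electronic energy in the gas phase, the change from B3LYP-D3(BJ)/def2-SVP to PBE0-D3(BJ)/def2-SVP//B3LYP-D3(BJ)/def2-SVP raises the barrier, counted from the reactant at its lowest located minimum, by 6.0 kcal/mol.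

One entry remains, and here we find a 31.5 kcal/mol barrier in electronic energy above the reactant at its lowest located minimum at ωB97X-D/6-311+G(d,p)//B3LYP-D3(BJ)/def2-SVP in the gas phase. The same single point carries a reaction energy in electronic energy between the separate, relaxed molecules of the two sides at ωB97X-D/6-311+G(d,p)//B3LYP-D3(BJ)/def2-SVP in the gas phase that comes to -3.6 kcal/mol. The last line on our board is the difference once more: in electronic energy in the gas phase, the change from B3LYP-D3(BJ)/def2-SVP to ωB97X-D/6-311+G(d,p)//B3LYP-D3(BJ)/def2-SVP raises the barrier, counted from the reactant at its lowest located minimum, by 7.9 kcal/mol.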